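`O=c1o[cH:6][cH:4][cH:2][c:7]1C(F)(F)F.[CH:1]#[CH:3]>>O=C1O[C@H:6]2[CH:4]=[CH:2][C@:7]1(C(F)(F)F)[CH:1]=[CH:3]2`

`O=c1o[cH:6][cH:4][cH:2][c:7]1C(F)(F)F.FC(F)[C:3]#[CH:1]>>O=C1O[C@H:6]2[CH:4]=[CH:2][C@:7]1(C(F)(F)F)[CH:1]=[C:3]2C(F)F`

The two reactions drawn here belong to one class: read from left to right, each is a Diels-Alder reaction of a 2-pyrone with an alkyne.

The hydrogen member and the difluoromethyl member share one pyrone partner, a six-membered ring that holds one ring oxygen with a carbonyl carbon beside it. The remaining ring atoms are C6, C4, C2 and C7, in that sequence from the ring oxygen round to the carbonyl carbon. A trifluoromethyl group stands on C7, and C6, C4 and C2 each carry hydrogen. The second partner in each member is a terminal alkyne, with C1 and C3 joined by a triple bond and hydrogen on C1.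

Both reactions are drawn with the same changes. C7-C1 forms and C6-C3 forms, and the drawing has no bond that breaks. C7-C2 drops to a single bond, C4-C6 drops to a single bond, C2-C4 rises to a double bond and C1-C3 drops to a double bond.

The one group that differs stands on C3, which is itself an atom that gains a bond: the hydrogen member has hydrogen there, and the difluoromethyl member has a difluoromethyl group. Each product is a bridged bicycle with C6 and C7 as bridgeheads. Three bridges of two atoms each link them: the ring oxygen with the carbonyl carbon of the lactone, C4 with C2, and C3 with C1. The trifluoromethyl group remains on bridgehead C7.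

The barriers are told in electronic energy, in the gas phase; both members' barriers are counted from the separated molecules; gaps of 1.0 kcal/mol or less are left uncalled; one set of geometries, from B3LYP-D3(BJ)/def2-SVP, serves both levels.

The hydrogen member's barrier stands at 17.9 kcal/mol and the difluoromethyl member's at 14.9 kcal/mol at B3LYP-D3(BJ)/def2-SVP: the two lie 3.0 kcal/mol apart, and the difluoromethyl member has the lower barrier.

The barriers at ωB97M-V/def2-TZVP are 22.2 kcal/mol for the hydrogen member and 19.7 kcal/mol for the difluoromethyl member: the two lie 2.5 kcal/mol apart, and the difluoromethyl member has the lower barrier.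

Between B3LYP-D3(BJ)/def2-SVP and ωB97M-V/def2-TZVP the two barriers move by +4.3 kcal/mol (the hydrogen member) and +4.8 kcal/mol (the difluoromethyl member); the gap, the difluoromethyl member's barrier less the hydrogen member's, goes from -3.0 kcal/mol to -2.5 kcal/mol: a move of 0.5 kcal/mol.

Among 533 counted pairs that 315 reactions of the class form, the median size of a barrier's move is 4.6 kcal/mol, that of a gap's move 0.6 kcal/mol; 1.4 kcal/mol or less holds for eight of ten gaps; counted over the 344 pairs whose gap is called at B3LYP-D3(BJ)/def2-SVP: the same order at ωB97M-V/def2-TZVP in 251, the other order in 14, too close to call in 79; this pair is among those counted.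

For a further pair of this class, the gap at ωB97M-V/def2-TZVP is usually found within 1.4 kcal/mol of the gap at B3LYP-D3(BJ)/def2-SVP; the barriers themselves move at least twice as far: 4.6 kcal/mol in the median against 0.6 kcal/mol; none of these numbers says how accurate either level is.

Worked on this pair: a move of 0.5 kcal/mol, within the 1.4 kcal/mol that eight of ten keep; the order of the two holds, with the difluoromethyl member the lower at B3LYP-D3(BJ)/def2-SVP as at ωB97M-V/def2-TZVP.

How often such an estimate holds was counted on some computed cases of the class; for further cases it may hold less often.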